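Let us begin where the first thought began, with the drawing on the board: `O(C)c1ccc2c([c:9]([CH2:7]CO)c(n2CC2CCCCC2)C)c1.[N:1]1(C(c2ccccc2C1=O)=O)[O:4]>>[CH:7](CO)[c:9]1c(n(c2c1cc(cc2)OC)CC1CCCCC1)C.[N:1]1(C(=O)c2ccccc2C1=O)[OH:4]`. The forecaster thought of the new radical at C7, which should be delocalised into the indole ring. As drawn, the step is a hydrogen atom transfer to the phthalimide N-oxyl radical. The forecaster saw the structures, the changing bonds, the method and what was asked, and no number. In the drawing, C7 sits on the ring carbon C9 and carries H7, and O4 sits on N1 of the phthalimide oxyl. Between the two sides C7-H7 breaks and H7-O4 forms.

We stay with the forecaster's reasoning for a while. The forecaster reasoned that the ring nitrogen, the methoxy group and the neighbouring methyl group should make the indole very electron-rich. The forecaster concluded that C7-H7 should be considerably weaker than an ordinary benzylic carbon-hydrogen bond. It reasoned that the new oxygen-hydrogen bond of the hydroxy imide should be fairly strong. The electrophilic oxyl radical should pair well with this indole, and some charge should flow from the indole to O4 at the saddle point. The forecaster argued that this flow should stabilise the transition state.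

Then come the considerations on the other side of the board. The forecaster assumed a bound pair of partners as the reference, probably with the imide stacked on the indole. That stabilisation should be partly given up to bring O4 to H7. A transfer of this kind between heavy atoms should also carry an intrinsic barrier of its own.

What of the geometry? The forecaster pictured H7 close to the centre between C7 and O4 in the transition state. It reasoned that C7-H7 should be stretched and that the forming H7-O4 bond should stand a little behind.

Now we turn to the calculation. Geometries and energies were obtained with the neural network potential OrbMol v2. The potential mimics ωB97M-V/def2-TZVPD. Electronic energies were corrected by a small network taught on like steps at the potential's target DFT level. Counting starts at the complex of the two partners, with gas-phase electronic energy.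

How high is the step? The calculation gives it a barrier that comes to 14.3 kcal/mol. The blind forecast of 10.0 kcal/mol for the barrier proved 4.3 kcal/mol too low. Only one starting arrangement and conformer of the partners was followed.

We look at the heavy-atom frame next. Around the ring carbon we find a C9-C7 length of 1.51 Å in the path's first minimum, C9-C7 at 1.44 Å in the transition structure and C9-C7 at 1.40 Å in the path's last minimum. The imide side has an N1-O4 distance of 1.25 Å at the path's start, N1-O4 at 1.32 Å at the saddle and N1-O4 at 1.36 Å at the product end.

Let us finish with the hydrogen itself. On the carbon side the optimised structures have a C7-H7 distance of 1.09 Å at the path's start and C7-H7 at 1.25 Å at the transition state. The forecast of 1.28 Å for C7-H7 turned out 0.03 Å too long. On the oxygen side we write down H7-O4 at 0.98 Å at the product end and H7-O4 at 1.34 Å at the transition state. The guess of 1.26 Å for H7-O4 lay 0.08 Å too short. Zero-point energy is left out of the electronic energies, and a hydrogen moves in this step.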